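In `CC(C)(C)[C:9]#[N+:3][N-:7]C.C[C:6]#[CH:5]>>CC(C)(C)[c:9]1[n:3][n:7](C)[cH:5][c:6]1C`, a tert-butyl group sits on C9 and a methyl group on N7, the two ends of the three-atom chain of `C[N-:7][N+:3]#[C:9]C(C)(C)C`; the middle atom N3 carries the formal positive charge and N7 the formal negative charge. In `[CH:5]#[C:6]C`, C6 bears a methyl group and C5 bears a hydrogen. As drawn, from left to right, this step is a 1,3-dipolar cycloaddition of a nitrile imine to an alkyne. Two bonds form between the partners: C9-C6 joins the tert-butyl-bearing end of the chain to the methyl-bearing carbon, and N7-C5 joins the methyl-bearing nitrogen to the hydrogen-bearing carbon. The triple bonds C9-N3 and C6-C5 of the reactants stand as ring bonds in `C[c:6]1[cH:5][n:7](C)[n:3][c:9]1C(C)(C)C`, whose new five-membered ring holds three carbon and two nitrogen atoms and carries no formal charges. In this ring, the adjacent carbons C9 and C6 bear the tert-butyl and methyl groups, N7 bears its methyl group, C5 bears its hydrogen, and N3 bears no substituent. Gas phase, electronic energies, barriers from the complex of the two partners; the geometries come from B3LYP-D3(BJ)/def2-SVP. This step's barrier is 13.2 kcal/mol at B3LYP-D3(BJ)/def2-SVP and 14.5 kcal/mol at ωB97M-V/def2-TZVP: it moves by +1.3 kcal/mol. In its class 121 steps are computed alike, median move +1.7 kcal/mol; eight of ten are found in the span from +0.7 kcal/mol to +2.5 kcal/mol: this step lies inside that span. For a next step of this class computed alike, add the class's median to its barrier at B3LYP-D3(BJ)/def2-SVP and allow 1.0 kcal/mol either way for the barrier at ωB97M-V/def2-TZVP: of the steps counted, eight of ten or more bear that out. Left as they are, this step's two barriers are 1.3 kcal/mol apart; the median puts the sum at 14.9 kcal/mol, a distance of 0.4 kcal/mol: within the allowance. The 121 steps counted include this step.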